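`FC(F)[C:8]([CH:6]=[C:1]=[O:4])=[O:10].[CH:7]#[CH:9]>>FC(F)[c:8]1[cH:6][c:1](=[O:4])[cH:9][cH:7][o:10]1`

`CC(=O)OC[C:8](=[O:10])[CH:6]=[C:1]=[O:4].[CH:7]#[CH:9]>>CC(=O)OC[c:8]1[o:10][cH:7][cH:9][c:1](=[O:4])[cH:6]1`

As drawn, from left to right, either reaction is a [4+2] cycloaddition of an alpha-oxoketene with an alkyne to a 4H-pyran-4-one.

Same in the difluoromethyl member and the acetoxymethyl member: the reacting chain and the partner. The chain is a ketene joined to a ketone: O4 is bonded to C1, C1 to C6, and C6 to the ketone carbon C8, which carries O10. The partner is the plain alkyne, C7 triply bonded to C9, with one hydrogen on each carbon. Two bonds form, O10-C7 and C1-C9, and no bond breaks as drawn. C7-C9 goes from triple to double. O10-C8 drops to a single bond. C6-C1 drops to a single bond. C8-C6 rises to a double bond.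

The one change is the group on C8. In the difluoromethyl member it is a carbon bearing two fluorines and one hydrogen. In the acetoxymethyl member it is a methylene carbon bonded to the oxygen of an acetate ester. C8 forms no new bond, but it stands next to O10, which does. Each product is a six-membered ring of five carbons and one oxygen, with a ketone on the ring. In it, O4 is the ketone oxygen on C1, and the changed group is still on C8, beside the ring oxygen O10.

Gaps of 1.0 kcal/mol or less are left uncalled; both members' barriers are counted from the separated molecules; both kinds of energy are computed on one set of geometries, optimised at B3LYP-D3(BJ)/def2-SVP, with the harmonic frequencies from there; the level and the medium stay the same throughout: B3LYP-D3(BJ)/def2-SVP, in the gas phase; the free energies are for 298.15 K, each molecule taken as an ideal gas at 1 atm; the free energy, unlike the electronic energy, counts that two separate molecules give up free motion to reach one saddle point.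

In electronic energy one finds a barrier of 14.1 kcal/mol for the difluoromethyl member and of 15.9 kcal/mol for the acetoxymethyl member, a gap of 1.8 kcal/mol with the difluoromethyl member as the lower.

In free energy, the difluoromethyl member has a barrier of 25.2 kcal/mol and the acetoxymethyl member one of 26.8 kcal/mol: the difluoromethyl member has the lower barrier, by 1.6 kcal/mol.

The barriers move by +11.1 kcal/mol for the difluoromethyl member and by +10.9 kcal/mol for the acetoxymethyl member between electronic energy and free energy; the gap, the acetoxymethyl member's barrier less the difluoromethyl member's, goes from +1.8 kcal/mol to +1.6 kcal/mol: a move of 0.2 kcal/mol.

With 299 pairs of 216 reactions of this class counted, a gap moves by 0.5 kcal/mol in the median where a barrier moves by 12.7 kcal/mol (sizes alone), and by 0.8 kcal/mol or less in eight pairs of ten; where the gap is called in electronic energy, in 196 pairs, the order holds in free energy in 170, turns in none and is too close to call in 26; this pair is one of those counted.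

Where a further pair of the class comes in, take the gap in electronic energy as the estimate of the gap in free energy, usually to within 0.8 kcal/mol; a single barrier is another matter: its median move, 12.7 kcal/mol, is at least twice the gap's, 0.5 kcal/mol; these numbers leave aside how near the harmonic treatment comes to the truth.

Here the gap moves by 0.2 kcal/mol, which is within the allowance of 0.8 kcal/mol; the difluoromethyl member has the lower barrier in electronic energy and in free energy alike: the order holds.

How often such an estimate holds was counted on some computed cases of the class; for further cases it may hold less often.

Outside that comparison, on the same geometries, the more reliable ωB97M-V/def2-TZVP gives electronic barriers of 21.7 kcal/mol for the difluoromethyl member and 22.5 kcal/mol for the acetoxymethyl member. By those values the two barriers are too close to rank. In free energy, by the same corrections as above, they become 32.8 kcal/mol for the difluoromethyl member and 33.4 kcal/mol for the acetoxymethyl member, so there the two barriers are too close to rank.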